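`C[c:11]1[n:4][n:3][cH:5][n:9][n:1]1.COC(=O)[C:10]#[C:7]C(F)(F)F`

A methyl group sits on C11 and a hydrogen on C5, the two carbons of the azine ring, while a methyl ester sits on C10 and a trifluoromethyl group on C7, the two carbons of the alkyne, in the step as drawn: `C[c:11]1[n:4][n:3][cH:5][n:9][n:1]1.COC(=O)[C:10]#[C:7]C(F)(F)F>>COC(=O)[C:10]1=[C:7](C(F)(F)F)[C@@H:5]2[N:3]=[N:4][C@@:11]1(C)[N:1]=[N:9]2`. The step drawn here, read from left to right, is a Diels-Alder reaction of an azine with an alkyne.

The left side holds two separate molecules. One is a methyl-substituted tetrazine, a six-membered ring of four nitrogen atoms and two carbon atoms. The other is an open-chain alkyne with a different group at each end. The right side holds one molecule, a bicycle with C5 and C11 as its bridgeheads, joined by three bridges of two atoms each: C10-C7, N4-N3 and N1-N9.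

Two bonds form, C11-C10 and C5-C7. They join the methyl-bearing ring carbon to the ester-bearing alkyne carbon, and the hydrogen-bearing ring carbon to the trifluoromethyl-bearing alkyne carbon. The alkyne has two different ends and the ring two different carbons, so two pairings can be drawn, and this step carries the one just named. No connection between atoms is lost as drawn; the remaining changes are changes of bond order. C10-C7, a triple bond on the left, is a double bond on the right. C11-N1, N9-C5, C11-N4 and N3-C5 each drop to a single bond. N1-N9 and N4-N3 each rise to a double bond. C5 and C11 are the two stereocentres drawn in the product.

A single level serves throughout, B3LYP-D3(BJ)/def2-SVP in the gas phase, for geometries and harmonic frequencies too; both reaction energies are differences between the separate, relaxed molecules of the two sides, product side less reactant side; in this class two molecules become one; 298.15 K, every species an ideal gas at 1 atm; the entropy term means minus the temperature times the entropy of the product side less that of the reactant side, so lost entropy shows as a plus. In electronic energy the reaction energy is -47.8 kcal/mol, in free energy -27.5 kcal/mol: this step's correction comes to +20.3 kcal/mol. +18.5 kcal/mol is the entropy term by itself: two freely moving molecules have become one, which trades translation and rotation for vibration; the remaining +1.8 kcal/mol of the correction comes from zero-point energy and thermal enthalpy. Over 30,148 computed steps of every class in which two molecules become one (up to 28 non-hydrogen atoms), the correction has a median of +18.1 kcal/mol, and four in five lie between +16.0 kcal/mol and +19.8 kcal/mol; so the rule by the count of molecules reads, for a step of no known class: its electronic reaction energy plus 18.1 kcal/mol, with 2.1 kcal/mol as the margin. That count is mostly of cycloadditions, though, and a whole class of any kind can lie outside its margin, often at about 15 kcal/mol. Among 182 counted steps of this class the median correction is +17.7 kcal/mol; +15.7 kcal/mol to +19.3 kcal/mol holds four in five; the step told here stands over that range. The class's rule gives a further step's reaction energy in free energy as its electronic reaction energy plus 17.7 kcal/mol, and its margin is 2.0 kcal/mol, and at least four in five of the counted corrections lie that near the median; the two margins come from how far the corrections scatter; the error of the level itself is in neither. On this step, by the count of molecules alone, -47.8 kcal/mol plus 18.1 kcal/mol gives -29.7 kcal/mol, which lies 2.2 kcal/mol from the computed -27.5 kcal/mol: outside the count's margin of 2.1 kcal/mol. The class's rule, worked likewise: -47.8 kcal/mol plus 17.7 kcal/mol gives -30.1 kcal/mol, and that lies 2.6 kcal/mol from the computed -27.5 kcal/mol, outside the class's margin of 2.0 kcal/mol; on this step the rule by the count of molecules is the closer of the two.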